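`Clc1ccc(-c2c[c:7]([O:6][CH2:10][CH:1]=[CH2:4])[cH:2][cH:5][cH:3]2)cc1`

Look first at what sits on the reacting atoms. The ring carbon C7 carries the oxygen O6, and O6 carries an allyl chain: C10 is the methylene next to the oxygen, C1 the middle carbon, and C4 the terminal methylene of the double bond. Next to C7 in the ring you find C2, a ring carbon with a hydrogen on it, and beyond C2 come C5 and then C3, each with a hydrogen too. The other neighbour of C7 is an unlabelled ring carbon. Beyond that stands the carbon with the chlorophenyl group, and this carbon is bonded to C3, so the chlorophenyl group sits on none of the labelled atoms.

Here is the whole change as drawn: `Clc1ccc(-c2c[c:7]([O:6][CH2:10][CH:1]=[CH2:4])[cH:2][cH:5][cH:3]2)cc1>>Clc1ccc(C2=C[C:7](=[O:6])[C@@H:2]([CH2:4][CH:1]=[CH2:10])[CH:5]=[CH:3]2)cc1`.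

As drawn, from left to right, this step is a Claisen-type [3,3]-sigmatropic rearrangement of an allyl vinyl or allyl aryl ether, sulfide or amine.

What must happen to get from left to right? Compare the two sides atom by atom. C2 carries C4 on the right, so the bond C2-C4 forms. O6 has lost its link to the chain, so O6-C10 breaks. C7-O6 rises to a double bond and becomes a carbonyl group. In the chain, C10-C1 rises to a double bond and C1-C4 drops to a single bond, so C10 is now the terminal methylene. In the ring, C2-C7 drops to a single bond, C2-C5 drops to a single bond as well, and C5-C3 rises to a double bond. That makes one bond formed, one broken and six that change order. Trace the loop C2, C7, O6, C10, C1, C4 and you have the ring of the transition state, six atoms in a chair; C2-C5 and C5-C3 lie outside it.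

The bond orders are of Wiberg's kind, in the IAO basis.

Before any number, ask what these structures lead one to expect. The forecaster reasoned that both bonds would change in a single event, with no intermediate. It reasoned that the oxygen would lose its bond easily and that the ring carbon would resist breaking up the aromatic ring. O6-C10 should therefore change before C2-C4 along the path. The forecaster judged that the transition state would be central, since the two bond changes should be coupled and neither should be close to complete. The forecaster expected the barrier to carry the cost of the lost aromatic ring. The chlorophenyl group should have little effect on it.

Now follow the path. Unless something else is named, an energy here is an electronic energy at B3LYP-D3(BJ)/def2-SVP in the gas phase, and a barrier is counted from the minimum at the reactant end of the path.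

What is there to look at in the molecule on the way up? Two things: the gap between C2 and C4, and the bond O6-C10. 26% into the stretch of the path in which the bonds change, the electronic energy at B3LYP-D3(BJ)/def2-SVP in the gas phase stands at 25.9 kcal/mol above the minimum at the reactant end of the path; C2-C4 is 2.45 Å long (bond order 0.12), O6-C10 is 1.78 Å long (0.66).

Keep your eye on that pair and move on to the top of the path. Where does the transition state lie? The transition state comes at 54% of the stretch of the path in which the bonds change. Take the same two bonds at the saddle point. 54% into the stretch of the path in which the bonds change, the electronic energy at B3LYP-D3(BJ)/def2-SVP in the gas phase stands at 34.1 kcal/mol above the minimum at the reactant end of the path; C2-C4 is 2.19 Å long (bond order 0.38), O6-C10 is 2.12 Å long (0.30). At 54% of that stretch the path is not yet at its end: the energy there lies 22.3 kcal/mol above the minimum at the product end of the path. The whole step carries a reaction energy of 11.8 kcal/mol in electronic energy between the minima at the two ends of the path at B3LYP-D3(BJ)/def2-SVP in the gas phase.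

Which of the two bonds has come further at the saddle point? At the transition state, O6-C10 is further along than C2-C4.

How high is that saddle point? The calculation gives a barrier of 34.1 kcal/mol in electronic energy above the minimum at the reactant end of the path at B3LYP-D3(BJ)/def2-SVP in the gas phase. Beside it stands a barrier of 39.9 kcal/mol in electronic energy above the minimum at the reactant end of the path at ωB97M-V/def2-TZVP//B3LYP-D3(BJ)/def2-SVP in the gas phase. The blind forecast of 33.0 kcal/mol for the barrier in electronic energy above the minimum at the reactant end of the path at B3LYP-D3(BJ)/def2-SVP in the gas phase was 1.1 kcal/mol too low, which counts as a hit.

Now the position of the saddle point: the blind forecast that the transition state would be central holds: judged by how far the bond changes have come, the transition state is central.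

Do the two bonds change together, or one after the other? O6-C10 reaches half of its change at 40% of the stretch of the path in which the bonds change, and C2-C4 reaches half of its change at 61% of that stretch. For the sequence, the blind forecast that O6-C10 would change before C2-C4 along the path holds: along the path O6-C10 changes before C2-C4.

How many stages does the whole path have? The forecast that the path would run in one stage holds: the path has a single stage.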